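Ring of atoms where the bonds change, going round in `[CH2:8]=[S+:1][O-:4].C/[CH:3]=[CH:6]\c1cccnc1>>C[C@@H:3]1[CH2:8][S:1][O:4][C@@H:6]1c1cccnc1`: C8, S1, O4, C6, C3 and back to C8, a ring of five atoms at the saddle point, endo in shape. Note to self: take the partners one at a time. The left partner, `[CH2:8]=[S+:1][O-:4]`, is the sulfine: three heavy atoms in a row, with the methylene carbon C8 double-bonded to S1 and S1 single-bonded to O4. The formal plus charge is on S1, the formal minus on O4. The right partner, `C/[CH:3]=[CH:6]\c1cccnc1`, is an alkene with C3 double-bonded to C6, drawn cis: the methyl group on C3 and the pyridine ring on C6 stand on the same side of that double bond. The product, `C[C@@H]1CSO[C@@H]1c1cccnc1`, has a five-membered ring of three carbons, one sulfur and one oxygen, with sulfur and oxygen bonded to each other and no formal charges.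

The step drawn here, read from left to right, is a 1,3-dipolar cycloaddition of a sulfine (a thiocarbonyl oxide) to an alkene.

Now the bookkeeping. C8-C3 forms: the methylene end of the sulfine bonds to the alkene carbon that bears the methyl group. O4-C6 forms: the oxygen end bonds to the alkene carbon that bears the pyridine ring. C8-S1 drops to a single bond. C3-C6 drops to a single bond. S1-O4 is drawn as a single bond on both sides of the arrow. No atom leaves: every heavy atom of both partners is in the product.

What sits on the reacting atoms, as drawn. C8 carries two hydrogens and no other group. S1 and O4 carry no groups at all. C3 carries the methyl group and one hydrogen. C6 carries the pyridine ring and one hydrogen. The pyridine ring has six members, and one ring carbon separates its nitrogen from the point of attachment. In the product, going round the ring, C3 is bonded to C8, C8 to S1, S1 to O4, O4 to C6, and C6 back to C3. C3 and C6 are neighbouring stereocentres there, each with its stereo mark as drawn.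

Counted from the complex of the two partners, the energies are electronic, at B3LYP-D3(BJ)/def2-SVP in the gas phase; how far a bond has come is measured by the share made of its change in Wiberg bond order from end to end of the path. The barrier comes to 16.9 kcal/mol, the reaction energy to -35.3 kcal/mol. The saddle point in numbers: C8-C3 2.12 Å (bond order 0.44) and O4-C6 2.46 Å (bond order 0.21). The 299 steps of its class, computed alike, have a median of 37% for how far the two forming bonds have come at the saddle point, and eight of ten lie between 33% and 39%; here it is 32% on the mean: this step lies at the lower edge of that span, within a point of its end. Cut in two at their median reaction energy, -30.6 kcal/mol, these steps part so: the more downhill half has its saddle points at a median of 36%, the other half at 38%: in this class the bonds have come less far at the saddle points of the more downhill steps; this step is of the more downhill half. Beside two other classes computed alike, from the most downhill on, each with its median reaction energy and the median of how far the bonds have come at its saddle points: a 1,3-dipolar cycloaddition of a nitrile ylide to an alkene, 166 steps: -61.9 kcal/mol, 23%; this step's class, 299 steps: -30.6 kcal/mol, 37%; a loss of carbon monoxide from a pyrrole-2,3-dione to an imidoylketene, 49 steps: +39.7 kcal/mol, 75%. On a next step of this step's class allow for 4 points to either side of the class's median: eight of ten or more of its steps lie within that; less far the more downhill that next step is. Oxidised sulfur needs a larger basis than def2-SVP. With the geometries unchanged, a better level, ωB97M-V/def2-TZVP, gives this step a barrier of 26.1 kcal/mol and a reaction energy of -29.7 kcal/mol. At ωB97M-V/def2-TZVP the median reaction energy for this step's class would be about -27 kcal/mol in place of -30.6 kcal/mol. At ωB97M-V/def2-TZVP the median reaction energy for the 1,3-dipolar cycloaddition of a nitrile ylide to an alkene would be about -70 kcal/mol in place of -61.9 kcal/mol. At ωB97M-V/def2-TZVP the median reaction energy for the loss of carbon monoxide from a pyrrole-2,3-dione to an imidoylketene would be about +31 kcal/mol in place of +39.7 kcal/mol.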